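Take the drawing with me: `[CH:7]#[N+:2][CH2-:5].CC(C)C[CH:1]=[C:9](C)C>>CC(C)C[C@@H:1]1[CH2:5][N:2]=[CH:7][C:9]1(C)C`. What sits on or next to the reacting atoms? C7 carries one hydrogen and is triply bonded to N2, which bears the positive formal charge. C5 carries two hydrogens and the negative formal charge. In the alkene, C1 carries one hydrogen and an isobutyl group, while C9 carries two methyl groups. What must change? Two new bonds form, C7-C9 and C5-C1, while C7-N2 drops to a double bond and C9-C1 drops to a single bond. The product is a five-membered ring with one nitrogen in it.

The step drawn here, read from left to right, is a 1,3-dipolar cycloaddition of a nitrile ylide to an alkene.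

So how high is the barrier of this step? And what do you mean when you say "the barrier"? Which number do you get if you change the kind of energy, the level or the medium? We need a convention to start from: the setting, unless another is named: electronic energy, ωB97M-V/def2-TZVP//B3LYP-D3(BJ)/def2-SVP, the gas phase, with a barrier measured from the separated molecules. Here the saddle point stands at a barrier of 11.9 kcal/mol in electronic energy above the separated molecules at ωB97M-V/def2-TZVP//B3LYP-D3(BJ)/def2-SVP in the gas phase.

Now walk through the kinds of energy, one at a time. With zero-point energy on board, you have a barrier of 13.1 kcal/mol in electronic energy with zero-point energy above the separated molecules at ωB97M-V/def2-TZVP//B3LYP-D3(BJ)/def2-SVP in the gas phase. Enthalpy comes next, with a barrier of 12.5 kcal/mol in enthalpy above the separated molecules at ωB97M-V/def2-TZVP//B3LYP-D3(BJ)/def2-SVP in the gas phase. On the geometry's own level, at B3LYP-D3(BJ)/def2-SVP in the gas phase, enthalpy in place of electronic energy moves the barrier, counted from the separated molecules, by 0.6 kcal/mol: the two values count as about the same.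

What about free energy? The free energy of activation is the difference in Gibbs free energy between the saddle point and the separated molecules, at a stated temperature and standard state. The harmonic treatment gives a barrier of 25.6 kcal/mol in free energy (harmonic, 1 atm) above the separated molecules at ωB97M-V/def2-TZVP//B3LYP-D3(BJ)/def2-SVP in the gas phase. Treat the low modes after Grimme and you read a barrier of 25.6 kcal/mol in free energy (low modes after Grimme, 1 atm) above the separated molecules at ωB97M-V/def2-TZVP//B3LYP-D3(BJ)/def2-SVP in the gas phase. Now change the standard state, and the harmonic treatment gives a barrier of 23.7 kcal/mol in free energy (harmonic, 1 M) above the separated molecules at ωB97M-V/def2-TZVP//B3LYP-D3(BJ)/def2-SVP in the gas phase. The low modes after Grimme give a barrier of 23.7 kcal/mol in free energy (low modes after Grimme, 1 M) above the separated molecules at ωB97M-V/def2-TZVP//B3LYP-D3(BJ)/def2-SVP in the gas phase. As a shift, at B3LYP-D3(BJ)/def2-SVP in the gas phase, free energy (low modes after Grimme, 1 M) in place of electronic energy raises the barrier, counted from the separated molecules, by 11.8 kcal/mol.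

Next, keep the structures and change the level. One set of structures, the saddle point and the minima on both sides as optimised at B3LYP-D3(BJ)/def2-SVP, gives a barrier in electronic energy above the separated molecules in the gas phase of 9.6 kcal/mol at B3LYP-D3(BJ)/def2-SVP, 8.3 kcal/mol at B3LYP-D3(BJ)/6-31G(d), 11.4 kcal/mol at B3LYP-D3(BJ)/def2-TZVP, 12.5 kcal/mol at M06-2X/def2-TZVP and 11.9 kcal/mol at ωB97M-V/def2-TZVP. Line each one up against the geometry's own level. Set against B3LYP-D3(BJ)/def2-SVP, B3LYP-D3(BJ)/6-31G(d)//B3LYP-D3(BJ)/def2-SVP lowers the barrier, counted from the separated molecules, by 1.3 kcal/mol; both barriers are in electronic energy in the gas phase. Next, set against B3LYP-D3(BJ)/def2-SVP, B3LYP-D3(BJ)/def2-TZVP//B3LYP-D3(BJ)/def2-SVP raises the barrier, counted from the separated molecules, by 1.8 kcal/mol; both barriers are in electronic energy in the gas phase. Then, set against B3LYP-D3(BJ)/def2-SVP, M06-2X/def2-TZVP//B3LYP-D3(BJ)/def2-SVP raises the barrier, counted from the separated molecules, by 2.9 kcal/mol; both barriers are in electronic energy in the gas phase.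

Does the medium move the barrier? The barrier, counted from the separated molecules, rises by 2.5 kcal/mol on the way from the gas phase into a conductor-like polarizable continuum model of acetonitrile, at B3LYP-D3(BJ)/def2-SVP, in electronic energy. Beside that, the barrier, counted from the separated molecules, rises by 2.4 kcal/mol on the way from the gas phase into the SMD (solvation model based on density) continuum model of acetonitrile, at B3LYP-D3(BJ)/def2-SVP, in electronic energy. Now the second solvent. The barrier, counted from the separated molecules, rises by 1.4 kcal/mol on the way from the gas phase into a conductor-like polarizable continuum model of toluene, at B3LYP-D3(BJ)/def2-SVP, in electronic energy. Its other model completes the set: the barrier, counted from the separated molecules, rises by 1.4 kcal/mol on the way from the gas phase into the SMD (solvation model based on density) continuum model of toluene, at B3LYP-D3(BJ)/def2-SVP, in electronic energy.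

Where does the step lead? The step shows a reaction energy of -60.6 kcal/mol in electronic energy between the minima at the two ends of the path at B3LYP-D3(BJ)/def2-SVP in the gas phase. It shows a reaction energy of -68.9 kcal/mol in electronic energy between the minima at the two ends of the path at ωB97M-V/def2-TZVP//B3LYP-D3(BJ)/def2-SVP in the gas phase.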